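Question: what happens along the path of the step `O=[S@:7]1[O:9][CH2:6][CH:4]=[CH:8][C@H:3]1Cc1ccccc1>>O=[S:7]=[O:9].c1ccc(C/[CH:3]=[CH:8]\[CH:4]=[CH2:6])cc1`?

The reacting atoms form a ring of six atoms: S7, O9, C6, C4, C8 and C3, going round, with C3 bonded to S7. The transition state of this step is exo. In the reactant `O=[S@:7]1[O:9][CH2:6][CH:4]=[CH:8][C@H:3]1Cc1ccccc1`, S7 carries one oxygen outside the ring by a double bond and is singly bonded to O9 and to C3. O9 is bonded to the methylene carbon C6, C6 is bonded to C4, and C4 and C8 share the double bond of the ring. C3 is a ring carbon that bears the benzyl group. Both S7 and C3 are stereocentres as drawn.

Two bonds break as drawn, C3-S7 and C6-O9. S7 and O9 leave with the outer oxygen as sulfur dioxide, `O=[S:7]=[O:9]`. The carbons C3, C8, C4 and C6 remain as a chain in the diene `c1ccc(C/[CH:3]=[CH:8]\[CH:4]=[CH2:6])cc1`, which keeps the benzyl group on C3. Reading the two sides against each other: C3-C8 rises to a double bond, C4-C6 rises to a double bond, C8-C4 drops to a single bond, and O9-S7 rises to a double bond. The step drawn here, read from left to right, is a retro-hetero-Diels-Alder loss of sulfur dioxide from a sultine to a diene.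

In what comes, energies are given in electronic energy at B3LYP-D3(BJ)/def2-SVP in the gas phase, unless something else is named, and a barrier is counted from the minimum at the reactant end of the path. Further, bond orders are Wiberg bond orders in the IAO basis. The path runs in one stage.

The two bonds to look at are C3-S7 and C6-O9. At 50% of the stretch of the path in which the bonds change the electronic energy at B3LYP-D3(BJ)/def2-SVP in the gas phase is 24.7 kcal/mol above the minimum at the reactant end of the path, with C3-S7 at 2.45 Å (bond order 0.37), C6-O9 at 1.89 Å (0.47).

Where does the transition state lie? The transition state comes at 51% of the stretch of the path in which the bonds change.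

How high does the transition state stand? The calculation gives a barrier in electronic energy above the minimum at the reactant end of the path at B3LYP-D3(BJ)/def2-SVP in the gas phase that comes to 24.7 kcal/mol. Beside it stands a barrier in electronic energy above the minimum at the reactant end of the path at ωB97M-V/def2-TZVP//B3LYP-D3(BJ)/def2-SVP in the gas phase that comes to 32.7 kcal/mol.

How far have the two breaking bonds changed at the transition state? The two breaking bonds have made 56% of their change in bond order at the transition state, on average: by that measure (under 40% early, over 60% late) it is central; where it lies on the way, in per cent of the stretch, is another measure.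

On the product side of the transition state, the atoms to look at are again C3 and S7, C6 and O9. At 99% of the stretch of the path in which the bonds change the electronic energy at B3LYP-D3(BJ)/def2-SVP in the gas phase is 13.9 kcal/mol above the minimum at the reactant end of the path, with C3-S7 at 2.79 Å (bond order 0.10), C6-O9 at 2.59 Å (0.05).

The point at 99% of that stretch is not the path's end: its energy stands 3.8 kcal/mol above the minimum at the product end of the path. The step comes with a reaction energy of 10.1 kcal/mol in electronic energy between the minima at the two ends of the path at B3LYP-D3(BJ)/def2-SVP in the gas phase.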